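What has to be known before anyone quotes a barrier for this step? Start with the atoms as drawn: `O=[C:7]=[CH:2]Cl.FC[CH:9]=[O:4]>>O=[C:7]1[C@@H:2](Cl)[C@@H:9](CF)[O:4]1`. C2 carries a chlorine and a hydrogen and is doubly bonded to C7, and C7 carries a terminal oxygen through a second double bond. C9 is the aldehyde carbon: it carries a hydrogen and a fluoromethyl group and is doubly bonded to O4. On the way to the product, C2-C9 forms and C7-O4 forms, while C2-C7 drops to a single bond and C9-O4 drops to a single bond. The product as drawn holds a four-membered ring.

How high is the pass that leads to this ring? And what does "high" mean: which kind of energy, which level of theory, which medium? Does one saddle point carry one number, or several?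

The terms come before any number: unless something else is named, an energy here is an electronic energy at ωB97M-V/def2-TZVP on geometries from B3LYP-D3(BJ)/def2-SVP in the gas phase, and a barrier is counted from the separated molecules. Counted that way, the calculation finds an 18.2 kcal/mol barrier in electronic energy above the separated molecules at ωB97M-V/def2-TZVP//B3LYP-D3(BJ)/def2-SVP in the gas phase. Can a sceptic stop there? What does zero-point energy do to this figure? The step now carries a 20.1 kcal/mol barrier in electronic energy with zero-point energy above the separated molecules at ωB97M-V/def2-TZVP//B3LYP-D3(BJ)/def2-SVP in the gas phase. And enthalpy? Here the computed value is a 19.2 kcal/mol barrier in enthalpy above the separated molecules at ωB97M-V/def2-TZVP//B3LYP-D3(BJ)/def2-SVP in the gas phase.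

The free energy of activation is the difference in Gibbs free energy between the saddle point and the separated molecules in their standard state, the quantity that enters a rate expression. Which free energy, though? Two choices remain open, the treatment of low modes and the standard state. One form is a 32.7 kcal/mol barrier in free energy (harmonic, 1 atm) above the separated molecules at ωB97M-V/def2-TZVP//B3LYP-D3(BJ)/def2-SVP in the gas phase, and a second is a 32.9 kcal/mol barrier in free energy (low modes after Grimme, 1 atm) above the separated molecules at ωB97M-V/def2-TZVP//B3LYP-D3(BJ)/def2-SVP in the gas phase. What does the standard state contribute? The computed values are a 30.8 kcal/mol barrier in free energy (harmonic, 1 M) above the separated molecules at ωB97M-V/def2-TZVP//B3LYP-D3(BJ)/def2-SVP in the gas phase and a 31.0 kcal/mol barrier in free energy (low modes after Grimme, 1 M) above the separated molecules at ωB97M-V/def2-TZVP//B3LYP-D3(BJ)/def2-SVP in the gas phase.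

Now keep the geometries and ask about the method alone: what does each level of theory give for the same structures? On the geometries optimised at B3LYP-D3(BJ)/def2-SVP, the saddle point's and those of the minima on both sides, the barrier in electronic energy above the separated molecules in the gas phase comes to 13.9 kcal/mol at B3LYP-D3(BJ)/def2-SVP, 16.8 kcal/mol at B3LYP-D3(BJ)/def2-TZVP, 20.5 kcal/mol at ωB97X-D/6-311+G(d,p) and 18.2 kcal/mol at ωB97M-V/def2-TZVP. Taken one at a time, going from B3LYP-D3(BJ)/def2-SVP to B3LYP-D3(BJ)/def2-TZVP//B3LYP-D3(BJ)/def2-SVP, in electronic energy in the gas phase, raises the barrier, counted from the separated molecules, by 2.9 kcal/mol, and going from B3LYP-D3(BJ)/def2-SVP to ωB97X-D/6-311+G(d,p)//B3LYP-D3(BJ)/def2-SVP, in electronic energy in the gas phase, raises the barrier, counted from the separated molecules, by 6.6 kcal/mol.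

Does a surrounding medium move the number? The calculation tries two continuum models in each of two solvents. Going from the gas phase to a conductor-like polarizable continuum model of acetonitrile at B3LYP-D3(BJ)/def2-SVP, in electronic energy, moves the barrier, counted from the separated molecules, by 0.9 kcal/mol, which counts as about the same, and going from the gas phase to the SMD (solvation model based on density) continuum model of acetonitrile at B3LYP-D3(BJ)/def2-SVP, in electronic energy, moves the barrier, counted from the separated molecules, by 0.1 kcal/mol, which counts as about the same. For the second solvent, going from the gas phase to a conductor-like polarizable continuum model of toluene at B3LYP-D3(BJ)/def2-SVP, in electronic energy, moves the barrier, counted from the separated molecules, by 0.5 kcal/mol, which counts as about the same, and going from the gas phase to the SMD (solvation model based on density) continuum model of toluene at B3LYP-D3(BJ)/def2-SVP, in electronic energy, moves the barrier, counted from the separated molecules, by 0.1 kcal/mol, which counts as about the same.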